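`C[C@@:9]1(C(F)F)[CH:5]=[CH:1][O:6]1>>C/[C:9](C(F)F)=[CH:5]/[CH:1]=[O:6]`

`C[C@@:9]1(c2ccncc2)[CH:5]=[CH:1][O:6]1>>C/[C:9](c1ccncc1)=[CH:5]/[CH:1]=[O:6]`

Read from left to right, both reactions drawn here are of one class: each is a four-electron ring opening of a 2H-oxete.

The two structures differ at a single position: the group on C9 is difluoromethyl in the difluoromethyl member and a pyridine ring in the 4-pyridyl member. Each reactant is a four-membered ring that holds one oxygen atom and one carbon-carbon double bond. The ring atoms run O6, C1, C5, C9, with the double bond between C1 and C5. C1 and C5 each carry one hydrogen atom, and C9 carries a methyl group beside the varied group. The difluoromethyl group is joined to C9 through its own carbon, which bears two fluorine atoms and one hydrogen atom. The pyridine ring is joined to C9 through the ring carbon opposite its nitrogen. In both members O6-C9 breaks and the ring opens. O6-C1 rises to a double bond, C5-C9 rises to a double bond, and C1-C5 drops to a single bond. The varied group therefore stands directly on C9, an atom of the breaking bond. Each product is an open-chain unsaturated aldehyde: C1 is the aldehyde carbon, O6 its carbonyl oxygen, and C9 the alkene carbon that bears the methyl group and the varied group.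

No lower barrier is named where the two lie within 1.0 kcal/mol; the numbers compared are barriers at B3LYP-D3(BJ)/def2-SVP in the gas phase; a barrier means, for both members, the height above the reactant at its lowest located minimum; the geometries come from B3LYP-D3(BJ)/def2-SVP for both kinds of energy, the harmonic frequencies from the same level; to get the zero-point-corrected energy, the harmonic vibrations' zero-point energy is added to the electronic energy.

In electronic energy the barrier is 24.8 kcal/mol for the difluoromethyl member and 22.7 kcal/mol for the 4-pyridyl member, a gap of 2.1 kcal/mol with the 4-pyridyl member as the lower.

In the zero-point-corrected energy one finds a barrier of 22.9 kcal/mol for the difluoromethyl member and of 20.9 kcal/mol for the 4-pyridyl member; the 4-pyridyl member's is the lower by 2.0 kcal/mol.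

The change from electronic energy to the zero-point-corrected energy moves the difluoromethyl member's barrier by -1.9 kcal/mol and the 4-pyridyl member's by -1.8 kcal/mol: the gap (the 4-pyridyl member's barrier less the difluoromethyl member's) goes from -2.1 kcal/mol to -2.0 kcal/mol and so moves by 0.1 kcal/mol.

For the 368 pairs counted in this class, which 264 reactions make up, a single barrier moves by a median of 1.8 kcal/mol, the gap of a pair by a median of 0.1 kcal/mol, signs left aside; eight of ten gaps keep within 0.3 kcal/mol; of the 296 pairs whose gap is called in electronic energy, the order is kept in the zero-point-corrected energy by 291, turned round by none and too close to call for 5; this pair is among those counted.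

If a further pair of this class is in question, the gap in the zero-point-corrected energy is estimated as the gap in electronic energy, plus or minus 0.3 kcal/mol in eight cases of ten; against a gap's 0.1 kcal/mol, a barrier's own median move is 1.8 kcal/mol: twice as much or more; these numbers are on the change of the kind of energy alone, not on how true the harmonic treatment is.

This pair's gap moves by 0.1 kcal/mol, within the 0.3 kcal/mol that eight of ten keep; the 4-pyridyl member has the lower barrier in electronic energy and in the zero-point-corrected energy alike: the order holds.

How often such an estimate holds was counted on some computed cases of the class; for further cases it may hold less often.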